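Before any number is trusted, it pays to settle what the drawing alone says. The reactant is `C=[C:4](/[CH:1]=[O+]\[CH-:3]C)[CH2:2]O`. C4 carries three things: a terminal methylene group through a double bond, the carbon C1, and the carbon C2. C2 is a methylene carbon that bears a hydroxyl group. C1 is doubly bonded to a positively charged oxygen, and on the other side of that oxygen sits C3, drawn with a negative charge and bearing a methyl group. The product is `C=[C:4]=[CH:1]O[CH:3](C)[CH2:2]O`. There the oxygen is neutral and links C1 to C3, C3 holds the methyl group and now also C2 with its hydroxyl group, and C4 stands in the middle of two cumulated double bonds.

Reading one drawing against the other gives the list of changes. C3-C2 forms. C2-C4 breaks. C1-C4 rises to a double bond, and the double bond between C1 and the oxygen drops to a single bond. The hydroxymethyl group leaves one carbon and arrives at another, across the chain that runs from C4 through C1 and the oxygen to C3.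

What has to be known, then? How high is the top of the path? Where in the course of the bond changes does it lie? How do the two bonds to C2 stand at that place, and how do they stand near the product end?

Two conventions come before any answer. On the energies, barriers are counted from the minimum at the reactant end of the path; unless something else is named they are given in electronic energy, in the gas phase, at B3LYP-D3(BJ)/def2-SVP. On the bonds, bond orders are Wiberg bond orders in the IAO basis.

The place to look is C2, held between the carbon it leaves and the carbon it reaches. Do its two bonds change in separate episodes? In the calculation, along the path the bonds change in one stage. Where is each of them midway? For the one, C2-C4 is half changed at 47% of the stretch of the path in which the bonds change; for the other, C3-C2 is half changed at 54% of that stretch.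

Now the top itself. As for its location, the transition state lies at 50% of that stretch, and judged by how far the bond changes have come, the transition state is central. The two distances from C2 and their bond orders are what to read there: 50% into the stretch of the path in which the bonds change, the electronic energy at B3LYP-D3(BJ)/def2-SVP in the gas phase stands at 39.0 kcal/mol above the minimum at the reactant end of the path; C3-C2 is 2.19 Å long (bond order 0.43), C2-C4 is 2.04 Å long (0.45).

How much does that height depend on the method? The climb along this path is a 39.0 kcal/mol barrier in electronic energy above the minimum at the reactant end of the path at B3LYP-D3(BJ)/def2-SVP in the gas phase. A single-point energy on the same geometries yields a 32.3 kcal/mol barrier in electronic energy above the minimum at the reactant end of the path at ωB97M-V/def2-TZVP//B3LYP-D3(BJ)/def2-SVP in the gas phase.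

What remains is the product end. The things to check are how close C2 has come to C3, what is left between C2 and C4, and where the energy stands: 97% into the stretch of the path in which the bonds change, the electronic energy at B3LYP-D3(BJ)/def2-SVP in the gas phase stands at 3.0 kcal/mol above the minimum at the reactant end of the path; C3-C2 is 1.77 Å long (bond order 0.90), C2-C4 is 2.44 Å long (0.04).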